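Frontier orbitals are where a discussion of this pair can open: partner A is `[C-:3]#[O+:8]`, which bears C3 and O8, and partner B is `[H]/N=C(\C)[C:4](=C)[CH3:9]`, which bears C4 and C9. Partner A has the HOMO of partner A at -10.3 eV at B3LYP-D3(BJ)/def2-SVP and the LUMO of partner A at -0.8 eV at B3LYP-D3(BJ)/def2-SVP. Partner B, for its part, has the HOMO of partner B at -7.0 eV at B3LYP-D3(BJ)/def2-SVP and the LUMO of partner B at -1.1 eV at B3LYP-D3(BJ)/def2-SVP. Between the two possible pairings of a filled orbital with an empty one, the gap from the HOMO of partner A to the LUMO of partner B at B3LYP-D3(BJ)/def2-SVP, 9.2 eV, is larger than the gap from the HOMO of partner B to the LUMO of partner A at B3LYP-D3(BJ)/def2-SVP, 6.2 eV.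

What the pair has to accomplish can be read from the drawing: `[C-:3]#[O+:8].[H]/N=C(\C)[C:4](=C)[CH3:9]>>[H]/N=C(\C)[C:4](=C)[C:3](=[O:8])[CH3:9]`. In partner B, C4 holds three neighbours: the methyl carbon C9, a methylene end joined by a double bond, and the carbon of the carbon-nitrogen double bond, which also bears a methyl group. On the product side, C3 is joined to C4, C9 and O8, and C4 and C9 are no longer joined to each other. Thus C9-C3 forms, C3-C4 forms and C9-C4 breaks, while C3-O8 is drawn triple on the left and double on the right.

Before the drawing is left behind, a word on terms: by bond order is meant the Wiberg bond order in the IAO basis, by charge the IAO charge, at B3LYP-D3(BJ)/def2-SVP. Several matters remain open. Do these changes pass over a single saddle point? Which of the bonds at C3 comes on ahead? How far has C9-C4 gone at the top, and which partner gives up electrons there?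

On the first matter, the path has a single stage. The optimised saddle point shows lengths of 2.19 Å for C9-C3 and 1.44 Å for C3-C4 and 2.00 Å for C9-C4 at the transition state. For comparison, the ends of the path offer C9-C4 at 1.50 Å at the reactant end of the path, C9-C3 at 1.51 Å at the product end of the path and C3-C4 at 1.53 Å. Expressed as progress, C3-C4 stands at 111% of its change in bond order at the transition state. Of the other two bonds, C9-C4 stands at 60% of its change in bond order, and C9-C3 stands at 30% of its change in bond order. As for the sequence, along the path C3-C4 changes before C9-C3, and along the path C9-C4 lags behind C3-C4. Across the whole set, the three forming and breaking bonds have made 67% of their change in bond order on average at the transition state, and the saddle point is late.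

What moves in the crossing itself? The saddle point has a single imaginary frequency of 798i cm-1, and of the stretching of the three forming and breaking bonds in the imaginary mode, C9-C4 makes up 81%.

Turning to the electrons, partner A has given up 0.26 e of charge at the transition state, and partner B has taken up 0.26 e of charge at the transition state. The atom C3, the carbon of partner A, shows 0.16 e on C3 at the reactant end of the path and 0.47 e on C3 at the transition state.

The height of the step comes last. Barriers are counted from the separated molecules; unless something else is named they are given in electronic energy, in the gas phase, at ωB97M-V/def2-TZVP//B3LYP-D3(BJ)/def2-SVP. Keeping the structures of the saddle point and of the minima on both sides as B3LYP-D3(BJ)/def2-SVP gave them, the barrier in electronic energy above the separated molecules in the gas phase is 80.1 kcal/mol at B3LYP-D3(BJ)/def2-SVP, 87.5 kcal/mol at M06-2X/def2-TZVP and 88.3 kcal/mol at ωB97M-V/def2-TZVP. How is the cost of bending each partner into shape shared out, and what does the contact between them contribute? In the calculation, the 0.7 kcal/mol of electronic energy to distort partner A, the 62.9 kcal/mol of electronic energy to distort partner B and the electronic interaction energy of 16.5 kcal/mol between them add up to the barrier of 80.1 kcal/mol in electronic energy above the separated molecules at B3LYP-D3(BJ)/def2-SVP in the gas phase.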